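The question is what this step builds from its two molecules, atom by atom: `[N-:5]=[N+:7]=[O:6].COC(=O)[C:1](NC(C)=O)=[CH2:3]>>COC(=O)[C@:1]1(NC(C)=O)[O:6][N:7]=[N:5][CH2:3]1`.

C1 of the alkene bears a methyl ester group and a nitrogen that carries an acetyl group and one hydrogen, and C3 next to it is a methylene end; in nitrous oxide, O6 is one terminal atom, N5 is the other, and N7 stands between them.

As drawn, from left to right, this step is a 1,3-dipolar cycloaddition of nitrous oxide to an alkene.

The left side holds two separate molecules. Nitrous oxide is drawn with double bonds from N7 to both ends, a formal positive charge on N7 and a formal negative charge on N5. The alkene has C1-C3 as its carbon-carbon double bond. The right side is one molecule, built on a five-membered ring that runs through C1, O6, N7, N5 and C3 and closes through the bond from C3 back to C1. Two bonds are new: O6-C1 forms at the oxygen end of nitrous oxide, and N5-C3 forms at its nitrogen end. O6-N7 drops to a single bond, and C1-C3 drops to a single bond. The ring is drawn with one double bond, between the two nitrogens, and the product carries no formal charges. C3 is now a methylene group between C1 and N5. C1 now has four different neighbours, namely O6, C3, the ester carbon and the acetylated nitrogen, and the product is drawn with one configuration at that centre.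

The comparison is of electronic energies in the gas phase; reaction energies are differences between the separate, relaxed molecules of the two sides; the geometries come from B3LYP-D3(BJ)/def2-SVP and stay the same at both levels. The reaction energy of this step is 3.0 kcal/mol at B3LYP/def2-SVP, -2.1 kcal/mol at B3LYP-D3(BJ)/def2-SVP: the reaction energy shifts by -5.1 kcal/mol; the two levels give the reaction energy opposite signs. Within the class, over 152 counted steps, the shift has a median of -5.1 kcal/mol, eight of ten from -6.3 kcal/mol to -3.9 kcal/mol; this step is among those counted and lies inside that span. For a further step in this class, its reaction energy at B3LYP/def2-SVP less 5.1 kcal/mol stands for the one at B3LYP-D3(BJ)/def2-SVP; 1.2 kcal/mol is the margin, that span's farthest reach from its median; that margin is on the change of level alone. Worked on this step, 3.0 kcal/mol less 5.1 kcal/mol makes -2.1 kcal/mol: the value at B3LYP-D3(BJ)/def2-SVP, to the tenth.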